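Bonds to make in `C1C[N+:9]([O-:8])=[CH:5]C1.CS(=O)(=O)[C:4]#[N:2]>>CS(=O)(=O)[C:4]1=[N:2][C@@H:5]2CCC[N:9]2[O:8]1`: C5-N2 forms between the ring carbon and the cyano nitrogen, O8-C4 forms between the oxygen and the cyano carbon, C5-N9 drops to a single bond, N2-C4 drops to a double bond, and no bond breaks outright. Noting the partners as drawn. The ring molecule has five ring atoms: N9, C5 and three methylene carbons. N9 is formally positive and carries O8, formally negative, outside the ring. C5 bears one hydrogen and a methylene neighbour, and the other ring neighbour of N9 is a methylene too. The second molecule is an open chain: a methyl group on a sulfonyl sulfur, that sulfur on C4, and C4 triple-bonded to the terminal N2. The sulfonyl group is the one substituent on C4. New in the product is a ring of five atoms made of C5, N2, C4, O8 and N9: C5 now bears N2 beside N9, and C4 bears O8 beside the sulfonyl group. As drawn, this reaction is a 1,3-dipolar cycloaddition of a nitrone to a nitrile; a card (a summary in numbers, counted over reactions of one class) of that class is counted over 32 such reactions that we have computed ourselves; all of them pair a nitrone with a cyanoformate ester, a carbamoyl cyanide, a sulfonyl cyanide or an N,N-disubstituted cyanamide. Measured from the separated molecules, every barrier here is an electronic energy at ωB97M-V/def2-TZVP//B3LYP-D3(BJ)/def2-SVP in the gas phase. 7.8 kcal/mol is the card's median barrier, and 3.2 kcal/mol to 12.9 kcal/mol holds eight of ten of its barriers. Tried on its own members, each left out in turn, the median of the others misses the calculated barrier by 3.6 kcal/mol on the mean; 19% of these estimates lie within two kcal/mol. The card's estimate for this reaction, made without it, comes to 8.3 kcal/mol. For this reaction the calculation gives a barrier of 1.1 kcal/mol. Among the card's barriers this one lies under the lower end of the span that holds eight of ten. By 7.2 kcal/mol the estimate is too high: a miss larger than the card's mean error, 3.6 kcal/mol. At the saddle point, for C5-N2 the card's middle eight tenths run from 1.98 Å to 2.14 Å, the card's estimate is 2.06 Å, the calculated length 2.14 Å; for O8-C4 the card's middle eight tenths run from 1.76 Å to 1.98 Å, the card's estimate is 1.83 Å, the calculated length 1.76 Å.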